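What can be said before any energy exists? The reaction as drawn is `CC/[CH:5]=[CH:8]/[CH:7]=[CH2:2].C=CC(=O)[CH:1]=[CH2:9]>>C=CC(=O)[C@H:1]1[CH2:2][CH:7]=[CH:8][C@H:5](CC)[CH2:9]1`. C5 carries the ethyl group and stands at one end of the diene; C2, at the other end, is a methylene end, and the inner carbons C7 and C8 carry hydrogen alone. On the other partner, C1 carries the carbonyl group, the carbonyl carbon carries a second vinyl group, and C9 is a methylene end. Two bonds form, C2-C1 and C5-C9, and the product has a six-membered ring of C1, C2, C7, C8, C5 and C9. In that ring, C9 stands between the carbon with the ethyl group and the carbon with the carbonyl group. C7-C8 rises to a double bond, while C2-C7, C8-C5 and C1-C9 each drop to a single bond. The step drawn here, read from left to right, is a Diels-Alder reaction.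

What must be known next is where the structures come from. The saddle point and the minima on both sides were optimised at B3LYP-D3(BJ)/def2-SVP in the gas phase. At that saddle point the reacting atoms form a ring of six atoms, and its shape is exo, with the carbonyl group on C1 s-cis to the reacting C1-C9 double bond. Every other level here is a single point on those geometries. Two questions stay open: how high is the barrier at each level, and by how much does each number differ from the one at the level of the geometries?

Energies are given in electronic energy at B3LYP-D3(BJ)/def2-SVP in the gas phase and a barrier is counted from the separated molecules, unless something else is named. What does the saddle point cost? The calculation gives a barrier that comes to 9.1 kcal/mol above the separated molecules, in electronic energy at B3LYP-D3(BJ)/def2-SVP in the gas phase. What does a second basis set give for this functional? On those geometries the answer is a barrier that comes to 12.1 kcal/mol above the separated molecules, in electronic energy at B3LYP-D3(BJ)/def2-TZVP//B3LYP-D3(BJ)/def2-SVP in the gas phase. And with a second functional? On the same geometries one level brings a barrier that comes to 7.2 kcal/mol above the separated molecules, in electronic energy at PBE0-D3(BJ)/def2-SVP//B3LYP-D3(BJ)/def2-SVP in the gas phase. Its partner with the other basis set, again on those geometries, brings a barrier that comes to 9.1 kcal/mol above the separated molecules, in electronic energy at PBE0-D3(BJ)/def2-TZVP//B3LYP-D3(BJ)/def2-SVP in the gas phase. A third functional remains to be asked. On those geometries its first level shows a barrier that comes to 13.3 kcal/mol above the separated molecules, in electronic energy at ωB97X-D/def2-SVP//B3LYP-D3(BJ)/def2-SVP in the gas phase. Its second level, on the same geometries, shows a barrier that comes to 14.7 kcal/mol above the separated molecules, in electronic energy at ωB97X-D/6-311+G(d,p)//B3LYP-D3(BJ)/def2-SVP in the gas phase.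

What of the two ends of the path? The starting entry is a reaction energy of -43.1 kcal/mol between the separate, relaxed molecules of the two sides, in electronic energy at B3LYP-D3(BJ)/def2-SVP in the gas phase. Beside it stands a reaction energy of -36.1 kcal/mol between the separate, relaxed molecules of the two sides, in electronic energy at B3LYP-D3(BJ)/def2-TZVP//B3LYP-D3(BJ)/def2-SVP in the gas phase. The next level, on the same geometries, yields a reaction energy of -53.4 kcal/mol between the separate, relaxed molecules of the two sides, in electronic energy at PBE0-D3(BJ)/def2-SVP//B3LYP-D3(BJ)/def2-SVP in the gas phase. Its partner yields a reaction energy of -47.8 kcal/mol between the separate, relaxed molecules of the two sides, in electronic energy at PBE0-D3(BJ)/def2-TZVP//B3LYP-D3(BJ)/def2-SVP in the gas phase. The third functional brings a reaction energy of -51.3 kcal/mol between the separate, relaxed molecules of the two sides, in electronic energy at ωB97X-D/def2-SVP//B3LYP-D3(BJ)/def2-SVP in the gas phase. Its other level brings a reaction energy of -46.5 kcal/mol between the separate, relaxed molecules of the two sides, in electronic energy at ωB97X-D/6-311+G(d,p)//B3LYP-D3(BJ)/def2-SVP in the gas phase.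

How large is each difference in the barrier, level by level? Take the basis set alone: going from B3LYP-D3(BJ)/def2-SVP to B3LYP-D3(BJ)/def2-TZVP//B3LYP-D3(BJ)/def2-SVP, in electronic energy in the gas phase, raises the barrier, counted from the separated molecules, by 3.0 kcal/mol. Next, going from B3LYP-D3(BJ)/def2-SVP to PBE0-D3(BJ)/def2-SVP//B3LYP-D3(BJ)/def2-SVP, in electronic energy in the gas phase, lowers the barrier, counted from the separated molecules, by 1.9 kcal/mol. Then, going from B3LYP-D3(BJ)/def2-SVP to PBE0-D3(BJ)/def2-TZVP//B3LYP-D3(BJ)/def2-SVP, in electronic energy in the gas phase, moves the barrier, counted from the separated molecules, by 0.0 kcal/mol: the two values count as about the same. For the third functional, going from B3LYP-D3(BJ)/def2-SVP to ωB97X-D/def2-SVP//B3LYP-D3(BJ)/def2-SVP, in electronic energy in the gas phase, raises the barrier, counted from the separated molecules, by 4.2 kcal/mol. Finally, going from B3LYP-D3(BJ)/def2-SVP to ωB97X-D/6-311+G(d,p)//B3LYP-D3(BJ)/def2-SVP, in electronic energy in the gas phase, raises the barrier, counted from the separated molecules, by 5.6 kcal/mol.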